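Notes to self on this step: `FC(F)(F)Oc1ccc([C:3]2=[CH:1][C:7](=[O:2])[C:9](=[O:8])[O:5]2)cc1>>FC(F)(F)Oc1ccc([C:3]([CH:1]=[C:7]=[O:2])=[O:5])cc1.[C-:9]#[O+:8]`.

The forecaster thought that the fragment made of C9 and O8 would leave with a triple bond and a large stabilization. As drawn, from left to right, this step is a loss of carbon monoxide from a furan-2,3-dione to an alpha-oxoketene.

First the drawing. The ring of the reactant has five atoms. Going round it: O5, C3, C1, C7, C9, then back to O5. C9 carries O8 and C7 carries O2, so the ring holds two neighbouring carbonyl carbons. C3 carries the aryl ring, and the trifluoromethoxy group stands para on that ring. Two bonds break, O5-C9 and C9-C7, and both of them belong to C9. On the right-hand side O5 is the ketone oxygen on C3, and C7 is the ketene carbon between C1 and O2. Reading the two sides against each other, O5-C3 rises to a double bond, C7-C1 rises to a double bond, and C1-C3 drops to a single bond.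

Back to the forecast. The forecaster reasoned that the ketene would be conjugated and that the aryl ring would stabilize it through C3. It argued that C9-C7 would be a weak bond in the reactant. The forecaster inferred its figure for the barrier from those features. At the transition state the forecaster expected O5-C9 to have stretched furthest, because O5 would gain double-bond character with C3 and its lone pairs would push C9 away. The forecaster expected C9-C7 to stay the shorter of the two, since C7 would still need to develop its ketene character. The forecaster concluded that neither bond would be essentially intact or essentially gone, and that the transition state would sit centrally between the dione and the products.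

Now the energies. The convention for these notes: energies are given in electronic energy at PBE0-D3(BJ)/def2-SVP//B3LYP-D3(BJ)/def2-SVP in the gas phase, unless something else is named, and a barrier is counted from the reactant at its lowest located minimum. In the calculation, the barrier in electronic energy above the reactant at its lowest located minimum in the gas phase, always with the saddle point and the minima on both sides as optimised at B3LYP-D3(BJ)/def2-SVP, comes to 28.1 kcal/mol at B3LYP-D3(BJ)/def2-SVP, 27.4 kcal/mol at B3LYP/6-31G(d), 28.9 kcal/mol at ωB97X-D/6-311+G(d,p), 29.7 kcal/mol at ωB97X-D/def2-TZVP and 34.4 kcal/mol at PBE0-D3(BJ)/def2-SVP. The blind forecast of 31.0 kcal/mol for the barrier in electronic energy above the reactant at its lowest located minimum at PBE0-D3(BJ)/def2-SVP//B3LYP-D3(BJ)/def2-SVP in the gas phase came out 3.4 kcal/mol too low. For the whole step the calculation has a reaction energy of 29.8 kcal/mol in electronic energy between the separate, relaxed molecules of the two sides at PBE0-D3(BJ)/def2-SVP//B3LYP-D3(BJ)/def2-SVP in the gas phase. Continuum media next. Going from the gas phase to the SMD (solvation model based on density) continuum model of acetonitrile at B3LYP-D3(BJ)/def2-SVP, in electronic energy, raises the barrier, counted from the reactant at its lowest located minimum, by 4.8 kcal/mol. Going from the gas phase to the SMD (solvation model based on density) continuum model of toluene at B3LYP-D3(BJ)/def2-SVP, in electronic energy, raises the barrier, counted from the reactant at its lowest located minimum, by 3.1 kcal/mol. As for the shape of the path, the path runs in one stage.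

Then the geometry, starting with the ring oxygen. The path starts with O5-C9 measuring 1.39 Å at the reactant end of the path, and the transition state has O5-C9 measuring 2.07 Å at the transition state. The forecast of 1.98 Å for O5-C9 came out 0.09 Å too short, which counts as a hit. Over to the bond between the two carbonyl carbons: the path starts with C9-C7 measuring 1.56 Å at the reactant end of the path, and the transition state has C9-C7 measuring 2.08 Å at the transition state. The forecast of 1.85 Å for C9-C7 came out 0.23 Å too short.

Last question: how far have the bonds come? For this, charges are IAO charges and bond orders are Wiberg bond orders in the IAO basis, at B3LYP-D3(BJ)/def2-SVP. The departing carbon starts from C9 with a charge of 0.47 e at the reactant end of the path, and the transition state has C9 with a charge of 0.27 e at the transition state. The saddle point shows O5-C9 with a bond order of 0.25 and C9-C7 with a bond order of 0.36. Around the remaining chain of atoms it has O5-C3 with a bond order of 1.55, C7-C1 with a bond order of 1.45 and C1-C3 with a bond order of 1.20. O5-C9 has made 76% of its change in bond order. C9-C7 has made 59% of its change in bond order. The two breaking bonds have made 68% of their change in bond order on average. The blind forecast that the transition state would be central does not hold: this is a late transition state. On the same geometries the more reliable ωB97M-V/def2-TZVP gives this step a barrier of 27.8 kcal/mol and a reaction energy of +13.9 kcal/mol.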